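`FC(F)(F)[C:1]#[N+:4][O-:8].COC(=O)[C:3]#[C:6]C(F)(F)F`

Look for the two bonds that have to be made, C1-C6 and O8-C3, in this reaction: `FC(F)(F)[C:1]#[N+:4][O-:8].COC(=O)[C:3]#[C:6]C(F)(F)F>>COC(=O)[c:3]1[o:8][n:4][c:1](C(F)(F)F)[c:6]1C(F)(F)F`. As drawn, from left to right, this step is a 1,3-dipolar cycloaddition of a nitrile oxide to an alkyne.

Start with the left-hand partner. The nitrile oxide is a chain of C1, N4 and O8, with a triple bond between C1 and N4 and a single bond between N4 and O8. N4 carries a formal positive charge and O8 a formal negative charge. What sits on C1? A trifluoromethyl group, and O8 bears no substituent at all.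

Now the alkyne. Its triple bond runs between C3 and C6, and neither carbon bears a hydrogen. C3 bears a methyl ester group, joined through the carbonyl carbon, and C6 bears a trifluoromethyl group.

Which end meets which? C1 forms its new bond to C6, the alkyne carbon with the trifluoromethyl group. O8 forms its new bond to C3, the alkyne carbon with the ester group.

And what has to break? As drawn, no bond breaks. Write the product with alternating bonds, and C1-N4 drops to a double bond, while C6-C3 drops to a double bond in the same step.

At the saddle point, the reacting atoms C1, N4, O8, C3 and C6 form a ring of five atoms.

What is new in the product? It has a five-membered ring, and the formal charges on N4 and O8 are gone. C3 now bears O8 beside its ester group, and C6 now bears C1 beside its trifluoromethyl group.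

Counted from the separated molecules: electronic energies, gas phase, geometries from B3LYP-D3(BJ)/def2-SVP throughout. +3.8 kcal/mol: by so much this step's barrier moves from B3LYP-D3(BJ)/def2-SVP, 6.7 kcal/mol, to B3LYP-D3(BJ)/def2-TZVP, 10.5 kcal/mol. For that change the class's median is +2.8 kcal/mol over 107 steps computed alike; eight of ten lie between +2.2 kcal/mol and +3.7 kcal/mol; this step lies over the upper end of that span. The barrier at B3LYP-D3(BJ)/def2-SVP with the class's median added came within 0.9 kcal/mol of the barrier at B3LYP-D3(BJ)/def2-TZVP in eight of ten or more of these steps: allow for as much on a next step of the class. For this step the sum is 9.5 kcal/mol and the barrier at B3LYP-D3(BJ)/def2-TZVP 10.5 kcal/mol: 1.0 kcal/mol apart, outside the allowance.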